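`n1([C@@H](C2CC2)CC)c(c(n[c:9](c1)[Cl:5])N(c1c(C)cc(c(c1)C)C)CC)=O.CCC[NH2:4]`

Two bonds occupy us on this board, C9-N4 and C9-Cl5, in `n1([C@@H](C2CC2)CC)c(c(n[c:9](c1)[Cl:5])N(c1c(C)cc(c(c1)C)C)CC)=O.CCC[NH2:4]>>c1c(c(N(CC)c2c(=O)n(c[c:9]([NH2+:4]CCC)n2)[C@@H](C2CC2)CC)cc(c1C)C)C.[Cl-:5]`. C9-N4 forms and C9-Cl5 breaks. As drawn, the step is an attack by a neutral amine at a chlorine-bearing heteroaryl carbon. Let us read the drawing slowly. C9 is a carbon of the six-membered ring of the substrate, and that ring holds two nitrogens and a carbonyl group. C9 carries Cl5 on the left of the arrow and N4 on the right. N4 is the nitrogen of the propylamine, with two hydrogens on it in both drawings, and on the right it bears a formal positive charge. Cl5 stands alone on the right as chloride, with the negative charge. The ethyl and aryl groups on the amino nitrogen and the side chain with the cyclopropane ring appear unchanged on both sides.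

What do we want to know? How high is the barrier of this step? Which kind of energy do we quote it in? And from which zero do we count it?

Before any number, a word on the terms: values are gas-phase electronic energy, counted from the separate molecules, unless said otherwise. The source of the geometries and energies is OrbMol v2, a neural network potential. For our step the calculation returns a barrier that comes to 37.0 kcal/mol above the separated molecules, in electronic energy. The path began from one initial conformer.

Now we go from bare electronic energy to free energy. In the treatment after Grimme, the entropy of each vibration lies between that of a harmonic oscillator and that of a free rotor, the softer the vibration the closer to the rotor, while zero-point energy and enthalpy stay harmonic. Free energy (low modes after Grimme, 298 K, 1 atm) in place of electronic energy raises the barrier measured from the separated molecules by 13.6 kcal/mol. The board now carries a barrier that comes to 50.6 kcal/mol above the separate molecules, in free energy.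

From where do we count? The two partners offer us two zeros. Counting from the partners' complex instead of the separated molecules puts 7.0 kcal/mol on the electronic barrier. The electronic entry on our second line is a barrier that comes to 44.0 kcal/mol above the partners' complex, in electronic energy. Its free-energy neighbour is a barrier that comes to 45.0 kcal/mol above the two partners' complex, in free energy.

Where does the step lead? This step has a reaction energy of -14.0 kcal/mol from the first minimum to the last, with the products together as an ion pair (from the complex, not from the isolated molecules), in electronic energy. The potential imitates ωB97M-V with def2-TZVPD. The energy of the saddle point was lowered by three tenths of a kcal/mol, to agree with DFT on like steps.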